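Trace the reaction below along its path, from the reactant end to the product end, and say where its transition state lies and how high its barrier is.

The reaction as drawn is `C[S:4]Cc1ccoc1.[CH3:7][Br:8]>>C[S@+:4](Cc1ccoc1)[CH3:7].[Br-:8]`.

On the left, the sulfur atom S4 carries two carbon groups: a methyl group and a methylene group. That methylene group is joined to a five-membered ring of four carbons and one oxygen, at a ring carbon that has no direct bond to the oxygen. S4 bonds to no ring atom directly; the methylene carbon stands between S4 and the ring. The other reactant has a single carbon, C7, a methyl carbon that carries the bromine atom Br8, and Br8 is bonded to C7 alone. S4 has no formal charge on the left. On the right, S4 carries three carbon groups, two methyl groups and the same methylene group, and has a formal positive charge. C7 is now one of those two methyl groups, and Br8 stands apart as a bromide ion with a formal negative charge. The ring and its methylene group appear unchanged on both sides. Two bonds change: S4-C7 forms and C7-Br8 breaks.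

The step drawn here, read from left to right, is a bimolecular alkylation of a sulfide by an alkyl halide to a sulfonium salt. The path runs in one stage. Barriers are counted from the complex of the two partners; unless something else is named they are given in electronic energy, in a conductor-like polarizable continuum model of acetonitrile, at B3LYP-D3(BJ)/ma-def2-SVP (with p functions on hydrogen); the geometries were optimised in that medium too. By bond order is meant the Wiberg bond order in the IAO basis.

The atoms to watch along the path are S4, C7 and Br8. In the calculation, at 1% of the stretch of the path in which the bonds change the electronic energy at B3LYP-D3(BJ)/ma-def2-SVP (with p functions on hydrogen) in a conductor-like polarizable continuum model of acetonitrile is 4.2 kcal/mol above the complex of the two partners, with S4-C7 at 2.93 Å (bond order 0.05), C7-Br8 at 2.00 Å (0.94).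

Where does the transition state lie? As computed, the transition state comes at 47% of the stretch of the path in which the bonds change.

How far have S4-C7 and C7-Br8 changed in bond order at that point? The two forming and breaking bonds have made 45% of their change in bond order at the transition state, on average: by that measure (under 40% early, over 60% late) it is central; where it lies on the way, in per cent of the stretch, is another measure.

How high is the barrier? The step has a 14.1 kcal/mol barrier in electronic energy above the complex of the two partners at B3LYP-D3(BJ)/ma-def2-SVP (with p functions on hydrogen) in a conductor-like polarizable continuum model of acetonitrile. It also has a 20.0 kcal/mol barrier in electronic energy above the complex of the two partners at ωB97M-V/def2-TZVP//B3LYP-D3(BJ)/ma-def2-SVP (with p functions on hydrogen) in a conductor-like polarizable continuum model of acetonitrile.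

The bonds to look at next are S4-C7 and C7-Br8, both at C7. In the computed path, at 73% of the stretch of the path in which the bonds change the electronic energy at B3LYP-D3(BJ)/ma-def2-SVP (with p functions on hydrogen) in a conductor-like polarizable continuum model of acetonitrile is 8.1 kcal/mol above the complex of the two partners, with S4-C7 at 2.16 Å (bond order 0.73), C7-Br8 at 2.70 Å (0.20). The point at 73% of that stretch is not the path's end: its energy stands 18.1 kcal/mol above the minimum at the product end of the path. The calculation gives a -10.0 kcal/mol reaction energy in electronic energy between the minima at the two ends of the path at B3LYP-D3(BJ)/ma-def2-SVP (with p functions on hydrogen) in a conductor-like polarizable continuum model of acetonitrile.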